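`c1ccc([S@:5]([S:4][CH3:8])=[O:2])nc1`

Notes for later. Bonds to make and break, as drawn: H8-O2 forms, H8-C8 and S4-S5 break, in `c1ccc([S@:5]([S:4][CH3:8])=[O:2])nc1>>[CH2:8]=[S:4].c1ccc([S:5][OH:2])nc1`. As drawn, from left to right, this step is a syn elimination of a thiosulfinate over five centres, giving a thiocarbonyl compound and a sulfenic acid.

Reading the reactant `c1ccc([S@:5]([S:4][CH3:8])=[O:2])nc1` atom by atom: S5 carries the pyridine ring, O2 and S4, and S4 carries C8, a methyl carbon with H8 as one of its hydrogens. Along the chain of the reactant, H8 reaches O2 through C8, S4 and S5. So H8 has to travel from C8 to O2. On the product side, `[CH2:8]=[S:4]` contains C8 and S4, and C8-S4 rises to a double bond. The other product, `c1ccc([S:5][OH:2])nc1`, contains S5, O2 and H8, and S5-O2 drops to a single bond. The pyridine ring and its bond to S5 stay as drawn on both sides. S4-S5 is the bond that joins the two product fragments in the reactant. At the transition state the reacting atoms form a ring of five atoms: C8, H8, O2, S5 and S4.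

Now the path itself. Unless something else is named, an energy here is an electronic energy at B3LYP-D3(BJ)/def2-SVP in the gas phase, and a barrier is counted from the minimum at the reactant end of the path. Also, by bond order is meant the Wiberg bond order in the IAO basis, by charge the IAO charge.

The atoms to watch in the calculation are H8 with its partners C8 and O2, and the pair S4-S5: at 23% of the stretch of the path in which the bonds change the electronic energy at B3LYP-D3(BJ)/def2-SVP in the gas phase is 4.4 kcal/mol above the minimum at the reactant end of the path, with H8-O2 at 1.80 Å (bond order 0.09), H8-C8 at 1.12 Å (0.86), S4-S5 at 2.45 Å (0.63).

Where does the transition state lie? The transition state comes at 58% of the stretch of the path in which the bonds change. How high is the saddle point? The climb comes out as a barrier of 16.6 kcal/mol in electronic energy above the minimum at the reactant end of the path at B3LYP-D3(BJ)/def2-SVP in the gas phase. Right beside it stands a barrier of 28.0 kcal/mol in electronic energy above the minimum at the reactant end of the path at ωB97M-V/def2-TZVP//B3LYP-D3(BJ)/def2-SVP in the gas phase.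

How far have H8-O2, H8-C8 and S4-S5 each come at the transition state? H8-O2, H8-C8 and S4-S5 are about equally far along at the transition state. And is the transition state early, central or late? Judged by how far the bond changes have come at the transition state, 58% on average (under 40% early, over 60% late), the transition state is central; the per cent of the stretch says where it lies on the way, which is another measure. Do H8-C8 and H8-O2 change together or one after the other? Along the path H8-C8 and H8-O2 change together. And S4-S5 on its own? S4-S5 reaches half of its change at 56% of the stretch of the path in which the bonds change. The path runs in one stage.

Beyond the transition state, H8 with C8 and O2 and the pair S4-S5 are again the ones to read: at 99% of the stretch of the path in which the bonds change the electronic energy at B3LYP-D3(BJ)/def2-SVP in the gas phase is 11.3 kcal/mol above the minimum at the reactant end of the path, with H8-O2 at 1.00 Å (bond order 0.77), H8-C8 at 1.92 Å (0.09), S4-S5 at 2.83 Å (0.17). For the whole step the calculation finds a 10.8 kcal/mol reaction energy in electronic energy between the minima at the two ends of the path at B3LYP-D3(BJ)/def2-SVP in the gas phase. A basis as small as def2-SVP describes oxidised sulfur poorly. On the same geometries the more reliable ωB97M-V/def2-TZVP gives this step a reaction energy of +20.6 kcal/mol.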